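As drawn in `C[C:1](=O)[O:9][N:4]=[C:3]=N>>[H]/N=[C:3]1\[N:4]([C:1](C)=O)[O:9]1`, C1 is the carbonyl carbon of an acetyl group: it bears a methyl group and a doubly bonded oxygen, and its third bond goes to O9. O9 joins this acetyl group to N4 of an open-chain carbodiimide, in which C3 is the central carbon, double-bonded to N4 and to a terminal nitrogen that carries one hydrogen. A carbon-nitrogen bond forms, a carbon-oxygen bond forms, a carbon-oxygen bond breaks and a carbon-nitrogen double bond becomes a single bond: this step and the other members of its class, steps that start from one molecule, taken from a public data set and computed anew, share this pattern of bonds. In the steps of one class the same bonds change and the same ones share an atom; the members have at most 9 non-hydrogen atoms. The four bonds that change all lie among C1, O9, N4 and C3. C1-O9 breaks, C1-N4 forms, and the acetyl group stands on N4 in the product. O9-C3 forms as well, and N4-C3 drops to a single bond. At the saddle point the reacting atoms form a ring of four atoms. New in the product is a three-membered ring of C3, N4 and O9: N4 bears the acetyl group, O9 bears nothing beyond its two ring bonds, and C3 holds the terminal nitrogen by an exocyclic double bond. The two barriers told here count from the minimum at the reactant end of the path; in this class one molecule passes through the saddle point; all at B3LYP-D3(BJ)/def2-SVP in the gas phase, the geometries and harmonic frequencies too. Zero-point energy is what a molecule's vibrations keep at absolute zero; a barrier takes in its change from starting point to saddle point. A correction of -1.2 kcal/mol leads from this step's barrier of 61.3 kcal/mol in electronic energy to 60.1 kcal/mol with zero-point energy. -2.2 kcal/mol is the median correction over 64 of the class's steps, and -3.2 kcal/mol to -1.3 kcal/mol holds four in five of them; the step told here lies over that range. To estimate a further step of this class, take 2.2 kcal/mol off its electronic barrier and expect to be within 1.0 kcal/mol, as for at least four in five counted steps. Checked on this step itself: 59.1 kcal/mol from the rule, 60.1 kcal/mol from the calculation, a distance of 1.0 kcal/mol, inside the margin; the margin is the greater distance from the median to an end of the range, so a step past the end nearer the median may still fall inside it.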